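Read `C[S:7][O:4][C@H:3](C1CCC1)[C:9]#[CH:5]>>C[S@:7]([CH:5]=[C:9]=[CH:3]C1CCC1)=[O:4]` from the groups outward. C3 bears a hydrogen and a cyclobutyl ring and is a stereocentre as drawn; O4 links it to S7, which carries a methyl group; C9 joins C3 to the alkyne end C5, which bears a hydrogen. The step drawn here, read from left to right, is a [2,3]-sigmatropic rearrangement of a propargylic sulfenate to an allenyl sulfoxide. The bond C3-O4 breaks, and a new bond C5-S7 forms at the other end of the alkyne. The triple bond C5-C9 becomes a double bond, C9-C3 rises to a double bond, and O4-S7 rises to a double bond. At the saddle point the reacting atoms C3, O4, S7, C5 and C9 form a ring of five atoms. In the product, S7 bears the methyl group, O4 and C5 and is now the stereocentre as drawn, and C3 has become an allene end carrying its hydrogen and the cyclobutyl ring. The geometries come from B3LYP-D3(BJ)/def2-SVP; the barriers, electronic energies in the gas phase, count from the reactant at its lowest located minimum. From M06-2X/def2-TZVP to ωB97M-V/def2-TZVP this step's barrier goes from 24.8 kcal/mol to 23.4 kcal/mol: by -1.4 kcal/mol. The median move among 138 steps of its class computed alike is -1.9 kcal/mol; eight of ten are found in the span from -2.5 kcal/mol to -1.2 kcal/mol: this step lies inside that span. Take what M06-2X/def2-TZVP gives for the barrier of a next step computed alike, add the class's median, and the result estimates the ωB97M-V/def2-TZVP barrier within an allowance of 0.7 kcal/mol: no fewer than eight of ten counted steps lay within the allowance. With nothing added this step's barriers at M06-2X/def2-TZVP and at ωB97M-V/def2-TZVP lie 1.4 kcal/mol apart; the sum with the median, 22.9 kcal/mol, is 0.5 kcal/mol off, within the allowance. This step is not among the 138 steps counted.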